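Start with the ring of six reacting atoms at the saddle point of this step, `C/[CH:4]=[CH:3]/[CH:2]=[CH:9]/Cl.COC(OC)[CH:6]=[O:1]>>COC(OC)[C@H:6]1[C@H:4](C)[CH:3]=[CH:2][C@H:9](Cl)[O:1]1`: you walk round it as C4, C3, C2, C9, O1, C6 and back to C4. Which bonds close that ring? Read the two sides of the arrow and you find two: C4-C6 forms and C9-O1 forms. What happens to the bonds already there? C6-O1 drops to a single bond, C4-C3 drops to a single bond, C2-C9 drops to a single bond, and C3-C2 rises to a double bond. The methyl group stays on C4, the chlorine on C9 and the dimethoxymethyl group on C6. In the product as drawn, O1 is the one oxygen in a six-membered ring. As drawn, from left to right, this step is a hetero-Diels-Alder reaction of a diene with a heterodienophile. The transition state has the exo shape, with the dimethoxymethyl group as its reference group.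

The saddle point and the minima on both sides were optimised at B3LYP-D3(BJ)/def2-SVP, and every other level you meet here is a single point on those structures. Two questions are open. How high is the barrier at the level of the geometry? And what does each other level give for this saddle point? Before any number, a convention: unless the sentence names something else, read every energy as electronic energy at B3LYP-D3(BJ)/def2-SVP in the gas phase and every barrier as measured from the separated molecules. The climb to the saddle point comes out as a barrier of 15.6 kcal/mol in electronic energy above the separated molecules at B3LYP-D3(BJ)/def2-SVP in the gas phase. Across the whole step the calculation has a reaction energy of -34.6 kcal/mol in electronic energy between the separate, relaxed molecules of the two sides at B3LYP-D3(BJ)/def2-SVP in the gas phase.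

Which level comes next? Take the one that keeps the functional of the geometry's level and swaps the basis set. Here you read a barrier of 15.5 kcal/mol in electronic energy above the separated molecules at B3LYP-D3(BJ)/6-31G(d)//B3LYP-D3(BJ)/def2-SVP in the gas phase. The whole step comes to a reaction energy of -33.9 kcal/mol in electronic energy between the separate, relaxed molecules of the two sides at B3LYP-D3(BJ)/6-31G(d)//B3LYP-D3(BJ)/def2-SVP in the gas phase. Set against B3LYP-D3(BJ)/def2-SVP, B3LYP-D3(BJ)/6-31G(d)//B3LYP-D3(BJ)/def2-SVP moves the barrier, counted from the separated molecules, by 0.1 kcal/mol: the two values count as about the same; both barriers are in electronic energy in the gas phase.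

Now hold on to that basis set and swap the functional. What height do you read this time? You read a barrier of 17.7 kcal/mol in electronic energy above the separated molecules at M06-2X/6-31G(d)//B3LYP-D3(BJ)/def2-SVP in the gas phase. For the step as a whole the figure is a reaction energy of -40.1 kcal/mol in electronic energy between the separate, relaxed molecules of the two sides at M06-2X/6-31G(d)//B3LYP-D3(BJ)/def2-SVP in the gas phase. Set against B3LYP-D3(BJ)/def2-SVP, M06-2X/6-31G(d)//B3LYP-D3(BJ)/def2-SVP raises the barrier, counted from the separated molecules, by 2.1 kcal/mol; both barriers are in electronic energy in the gas phase.

Go back to the basis set of the geometry's level and bring in a third functional. What stands there? The climb is a barrier of 19.6 kcal/mol in electronic energy above the separated molecules at ωB97X-D/def2-SVP//B3LYP-D3(BJ)/def2-SVP in the gas phase. Over the whole step you have a reaction energy of -39.6 kcal/mol in electronic energy between the separate, relaxed molecules of the two sides at ωB97X-D/def2-SVP//B3LYP-D3(BJ)/def2-SVP in the gas phase. Set against B3LYP-D3(BJ)/def2-SVP, ωB97X-D/def2-SVP//B3LYP-D3(BJ)/def2-SVP raises the barrier, counted from the separated molecules, by 4.0 kcal/mol; both barriers are in electronic energy in the gas phase.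

One level remains, PBE0-D3(BJ)/def2-TZVP, with a fourth functional and a basis set of its own. Its climb comes out as a barrier of 18.3 kcal/mol in electronic energy above the separated molecules at PBE0-D3(BJ)/def2-TZVP//B3LYP-D3(BJ)/def2-SVP in the gas phase. Across the step you find a reaction energy of -34.6 kcal/mol in electronic energy between the separate, relaxed molecules of the two sides at PBE0-D3(BJ)/def2-TZVP//B3LYP-D3(BJ)/def2-SVP in the gas phase. Set against B3LYP-D3(BJ)/def2-SVP, PBE0-D3(BJ)/def2-TZVP//B3LYP-D3(BJ)/def2-SVP raises the barrier, counted from the separated molecules, by 2.7 kcal/mol; both barriers are in electronic energy in the gas phase.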